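`C[CH:3]=[C:9]=O.COC(C[CH:6]=[O:7])OC`

Start with what you can see on the reacting atoms. C3 carries a methyl group and is double-bonded to C9, the ketene carbon that also holds an oxygen. C6 is an aldehyde carbon double-bonded to O7, and next to C6 stands a methylene group leading to a carbon with two methoxy groups. Here is the step as drawn: `C[CH:3]=[C:9]=O.COC(C[CH:6]=[O:7])OC>>COC(C[C@@H:6]1[C@H:3](C)[C:9](=O)[O:7]1)OC`. As drawn, from left to right, this step is a [2+2] cycloaddition of a ketene with a carbonyl compound to a beta-lactone. What must change? Two bonds form, C3-C6 and C9-O7, and C3-C9 and C6-O7 each drop to a single bond. The product carries a ring of four atoms.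

How high should the climb be? The forecaster reasoned that O7 would act as the nucleophile toward an electrophilic C9. The forecaster pictured a polar transition state with charge separation. It reasoned that no Lewis acid or solvent would be there to stabilize that charge. It assumed that the side chain on C6 would be mostly a spectator.

And the far end of the step? The forecaster expected a clearly favourable balance, with two pi bonds traded for two sigma bonds. It reasoned that a new carbon-oxygen single bond and a normal ester carbonyl would pay for this, and that the four-membered ring would take some of it back.

Now for the energies. Energies are given in electronic energy at ωB97M-V/def2-TZVP//B3LYP-D3(BJ)/def2-SVP in the gas phase, unless something else is named, and a barrier is counted from the separated molecules. The calculation arrives at a barrier in electronic energy above the separated molecules at ωB97M-V/def2-TZVP//B3LYP-D3(BJ)/def2-SVP in the gas phase that comes to 27.8 kcal/mol. The blind forecast of 31.0 kcal/mol for the barrier in electronic energy above the separated molecules at ωB97M-V/def2-TZVP//B3LYP-D3(BJ)/def2-SVP in the gas phase was 3.2 kcal/mol too high.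

What happens if you keep the structures and change the method? Keeping the structures of the saddle point and of the minima on both sides as B3LYP-D3(BJ)/def2-SVP gave them, the barrier in electronic energy above the separated molecules in the gas phase is 23.5 kcal/mol at B3LYP-D3(BJ)/def2-SVP, 26.3 kcal/mol at B3LYP-D3(BJ)/def2-TZVP, 22.8 kcal/mol at PBE0-D3(BJ)/def2-TZVP and 27.8 kcal/mol at ωB97M-V/def2-TZVP. Take the first change of method. In electronic energy in the gas phase, the change from B3LYP-D3(BJ)/def2-SVP to B3LYP-D3(BJ)/def2-TZVP//B3LYP-D3(BJ)/def2-SVP raises the barrier, counted from the separated molecules, by 2.9 kcal/mol. Now take the second. In electronic energy in the gas phase, the change from B3LYP-D3(BJ)/def2-SVP to PBE0-D3(BJ)/def2-TZVP//B3LYP-D3(BJ)/def2-SVP moves the barrier, counted from the separated molecules, by 0.7 kcal/mol, which counts as about the same.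

Where does the step lead? The path ends with a reaction energy in electronic energy between the minima at the two ends of the path at ωB97M-V/def2-TZVP//B3LYP-D3(BJ)/def2-SVP in the gas phase that comes to -31.5 kcal/mol. Next comes a reaction energy in electronic energy between the minima at the two ends of the path at B3LYP-D3(BJ)/def2-SVP in the gas phase that comes to -28.8 kcal/mol. You also have a reaction energy in electronic energy between the separate, relaxed molecules of the two sides at ωB97M-V/def2-TZVP//B3LYP-D3(BJ)/def2-SVP in the gas phase that comes to -35.5 kcal/mol. The blind forecast of -26.0 kcal/mol for the reaction energy in electronic energy between the separate, relaxed molecules of the two sides at ωB97M-V/def2-TZVP//B3LYP-D3(BJ)/def2-SVP in the gas phase was 9.5 kcal/mol too high.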